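I start with what the forecaster could see. It had the two drawn structures, the list of bonds that change, the method and the medium. It had no number from the calculation.

The reactant is `C/[C:9](N)=[C:4](/N)[NH:5][N:6]=[O:7]`. The product is `C[C@:9]1(N)[O:7][N:6]=[NH+:5][C-:4]1N`. I read the chain: C9 is double-bonded to C4, C4 bears N5, N5 bears N6, and N6 is double-bonded to O7. In the product O7 is joined to C9, so a five-membered ring closes. One bond forms, C9-O7. No bond breaks. As drawn, C4 ends with a formal negative charge and N5 with a formal positive one.

Now the forecaster's line of thought. The forecaster judged the nitroso oxygen to be only a weak nucleophile. It reasoned that a ring with separated charges should lie well above the open chain when no solvent is there to help. The forecaster argued that the oxygen would have to reach the carbon from a poor angle, and that the chain would give it little slack. From these points it expected a high barrier. It also expected a transition state close to the product in character, with the ring almost made. The new carbon-oxygen contact should then already be short at the saddle point.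

I take the geometry before anything else. How close has O7 come to C9? The optimised saddle point has C9-O7 at 1.85 Å at the transition state, and the ring, once closed, has C9-O7 at 1.47 Å at the product end of the path. On that distance: the blind forecast of 1.85 Å for C9-O7 at the transition state came out exactly right, which counts as a hit. The motion across the top carries a single imaginary frequency of 386i cm-1.

Next I want to know how much of a bond this contact is. A convention is needed: by bond order is meant the Wiberg bond order in the IAO basis, by charge the IAO charge, at B3LYP-D3(BJ)/def2-SVP. The saddle point shows a bond order of 0.49 for C9-O7 at the transition state. Around the ring I find a bond order of 1.09 for C4-C9, a bond order of 1.16 for N5-C4 and a bond order of 1.23 for N6-O7.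

Then the charges on the two atoms that meet. For the carbon the calculation gives a charge of 0.11 e on C9 at the reactant end of the path and a charge of 0.24 e on C9 at the transition state. The oxygen carries a charge of -0.36 e on O7 at the reactant end of the path and a charge of -0.37 e on O7 at the transition state.

Where on the path does the saddle point stand? I note that the path runs in one stage. Counted in bond order, C9-O7 stands at 55% of its change in bond order at the transition state. The blind forecast that the transition state would be late does not hold: the transition state is central.

Only the energies are left. I fix the convention once: what follows is electronic energy at ωB97M-V/def2-TZVP on geometries from B3LYP-D3(BJ)/def2-SVP in the gas phase wherever nothing else is named, with each barrier counted from the minimum at the reactant end of the path. Ring against open chain comes as a reaction energy in electronic energy between the minima at the two ends of the path at ωB97M-V/def2-TZVP//B3LYP-D3(BJ)/def2-SVP in the gas phase that comes to 19.1 kcal/mol. The climb to the saddle point is a barrier in electronic energy above the minimum at the reactant end of the path at ωB97M-V/def2-TZVP//B3LYP-D3(BJ)/def2-SVP in the gas phase that comes to 33.2 kcal/mol. As for the height, the blind forecast of 33.0 kcal/mol for the barrier in electronic energy above the minimum at the reactant end of the path at ωB97M-V/def2-TZVP//B3LYP-D3(BJ)/def2-SVP in the gas phase came out 0.2 kcal/mol too low, which counts as a hit.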